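What does the barrier of this step read in two kinds of calculation, where does it stand among steps of its class, and what does that say for a next one?

Let us begin with what is drawn, the groups on and next to the reacting atoms: `C[N:5]=[CH2:1].C[N:6](N)[CH3:3]>>C[N:5]([CH2:1][N:6](C)N)[CH3:3]`. Its class: steps of two public data sets, computed anew, in which bonds between the same elements form, break and change their order in the same pattern.

Take the left side molecule by molecule. The imine `C[N:5]=[CH2:1]` has a bare methylene end at C1, which carries two hydrogens and is double-bonded to N5. N5 carries one methyl group and no hydrogen. The hydrazine `C[N:6](N)[CH3:3]` has three groups on N6: the methyl carbon C3, a second methyl group and an amino group. N6 carries no hydrogen, so its neighbour, the unlabelled amino nitrogen, holds the only two hydrogens on nitrogen in the drawing. The nitrogen-nitrogen bond stays intact on both sides of the arrow. Neither molecule bears a formal charge, and the product bears none either.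

Now the bonds. Two bonds form and one breaks. N6-C1 forms, joining the hydrazine nitrogen to the methylene carbon. C3-N5 forms, joining the methyl carbon to the imine nitrogen. C3-N6 breaks, which parts that same methyl carbon from the hydrazine nitrogen. C1-N5 drops to a single bond. No hydrogen changes its place, and C3 keeps its three hydrogens. At the saddle point the reacting atoms form a ring of four atoms, running C1, N5, C3, N6 and back to C1.

The product `C[N:5]([CH2:1][N:6](C)N)[CH3:3]` is an open chain with the new bonds N6-C1 and C3-N5: N5 now bears two methyl groups and the methylene carbon C1, and N6 bears C1, its one remaining methyl group and the amino group.

The geometries come from B3LYP-D3(BJ)/def2-SVP; the barriers, electronic energies in the gas phase, count from the separated molecules. This step's barrier reads 71.0 kcal/mol at B3LYP/def2-SVP and 64.5 kcal/mol at B3LYP-D3(BJ)/def2-SVP, a move by -6.5 kcal/mol. Among the 106 steps of its class computed alike the median move is -6.7 kcal/mol; between -8.1 kcal/mol and -5.1 kcal/mol lie eight of ten: this step lies inside that span. A next step of this class computed alike: its barrier at B3LYP/def2-SVP plus the class's median, give or take 1.6 kcal/mol, is what to expect at B3LYP-D3(BJ)/def2-SVP: it held in eight of ten or more of these steps. For this step the sum is 64.3 kcal/mol and the barrier at B3LYP-D3(BJ)/def2-SVP 64.5 kcal/mol: 0.2 kcal/mol apart, within the allowance; without the median added the miss is 6.5 kcal/mol; this step is one of the 106 steps counted.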